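Reading the drawing: `[CH:3](c1ccc(OCC(COc2ccc(cc2)C=O)O)cc1)=[O:5].[C:8]1N2CCCC2=NN1c1c(C)cc(C)cc1C.CO>>[n+]1([c:8](n2c(n1)CCC2)[C@H:3]([O-:5])c1ccc(cc1)OC[C@@H](O)COc1ccc(C=O)cc1)-c1c(cc(cc1C)C)C.CO`. C3 is an aldehyde carbon bearing O5, one hydrogen and a benzene ring, and that ring has an ether oxygen para to the aldehyde group. C8 is the carbene carbon of the mesityltriazolylidene, flanked by two ring nitrogens: one bears the mesityl group, and the other also belongs to the fused saturated ring. The substrate has a second aldehyde group at the other end of its chain and a hydroxyl group on the middle carbon of that chain. Methanol appears on both sides.

The change drawn is an addition of an N-heterocyclic carbene to an aldehyde, with methanol beside the oxygen.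

C3-C8 forms between the two partners, and O5-C3 becomes single. In the product, O5 carries a negative formal charge and the nitrogen bearing the mesityl group carries a positive one.

The forecaster reasoned that the extra ring nitrogen would make the carbene only moderately nucleophilic. The para alkoxy group should make the aldehyde a modest electrophile. Charge separation should be poorly rewarded in the gas phase. Methanol could partly offset this by stabilising the alkoxide charge on O5. The forecaster assumed the cost of bringing the partners together was largely paid, but tightening them should cost some free energy on top of the electronic climb. From these points the forecaster inferred a figure for the barrier. The forecaster reasoned that carbene additions to carbonyls usually have a typical C3-C8 distance at the saddle point, and that help from methanol would stretch it a little.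

Now the saddle point. The computed structure has C3-C8 measuring 2.03 Å at the saddle, alongside C3-C8 measuring 1.55 Å at the product end of the path.

The blind forecast of 2.05 Å for C3-C8 in the transition structure proved 0.02 Å too long.

The Wiberg bond orders come from GFN2-xTB. The same structure carries a C3-C8 bond order of 0.40 in the transition state and an O5-C3 bond order of 1.53.

Next, the energies.

The neural network potential OrbMol v2 provided both geometries and energies. The potential approximates ωB97M-V with def2-TZVPD. Each electronic energy includes a correction from a small network trained on related steps at the potential's target DFT level.

Gas-phase free energy (298 K, 1 atm, low modes after Grimme) is meant, counted from the starting minimum; in that minimum the molecules form a single complex.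

This step has an activation barrier of 6.9 kcal/mol. One arrangement and conformer of the partners was followed, and a lower one may exist.

The blind forecast of 11.0 kcal/mol for the barrier ended up 4.1 kcal/mol too high.

As for the product, the calculation finds an energy change of 0.1 kcal/mol from start to end of the path, the products lying together as one complex. A hydrogen bond that is not drawn joins a hydroxyl hydrogen of the methanol to O5 at all three points. The thermal terms stem from the uncorrected potential.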